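`COc1ccccc1[C:2]1=[C:6](C#N)[C@H:8]2O[C@@H:9]1[CH:4]=[CH:1]2>>COc1ccccc1[C:2]#[C:6]C#N.o1[cH:8][cH:1][cH:4][cH:9]1`

`COC[C:2]1=[C:6](C#N)[C@H:8]2O[C@@H:9]1[CH:4]=[CH:1]2>>COC[C:2]#[C:6]C#N.o1[cH:8][cH:1][cH:4][cH:9]1`

One class holds both reactions shown: taken from left to right as drawn, either one is a retro-Diels-Alder loss of an alkyne from a 7-oxanorbornadiene to a furan.

One group is all that separates the two structures: C2 carries a 2-methoxyphenyl group in the 2-methoxyphenyl member and a methoxymethyl group in the methoxymethyl member. On the left-hand side of each reaction stands one bicyclic molecule: a six-membered carbon ring of C2, C6, C8, C1, C4 and C9, with an oxygen atom bridging C8 and C9 and a cyano group on C6. On the right-hand side stand two molecules: an alkyne that holds C2 and C6, and a furan, whose five-membered ring holds C8, C1, C4, C9 and the oxygen atom. In both members, C8-C6 and C9-C2 are gone on the right-hand side, and no pair of atoms is bonded there that was unbonded on the left-hand side. C8-C1 and C4-C9, single on the left-hand side, are double on the right-hand side; C1-C4, double on the left-hand side, is single on the right-hand side; C2-C6, double on the left-hand side, is triple on the right-hand side. In the 2-methoxyphenyl member, the atom bonded to C2 is a carbon of a benzene ring, and the ring carbon next to it bears a methoxy group; in the methoxymethyl member, that atom is a methylene carbon bonded to the oxygen of a methoxy group. On the left-hand side, the group stands directly on an atom whose bonds change: C2 is an end of both C9-C2 and C2-C6. On the right-hand side, it stands on the same atom, an end of the triple bond of the alkyne, and the furan, one and the same molecule in both reactions, holds no part of it.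

Neither kind of energy has structures of its own: structures and harmonic frequencies are those of B3LYP-D3(BJ)/def2-SVP; the reaction energies compared come from the single level B3LYP-D3(BJ)/def2-SVP, for the gas phase; both reaction energies are defined alike: the difference between the separate, relaxed molecules of the two sides, with the left-hand side subtracted; reaction energies are ranked with their signs, the more negative being the lower, and not ranked at 1.0 kcal/mol or less apart; free energy is meant at 298.15 K, with each molecule as an ideal gas at 1 atm; two product molecules have more free motion than the one reactant had, and only the free energy counts that gain of entropy.

The 2-methoxyphenyl member has a reaction energy of 13.8 kcal/mol in electronic energy, the methoxymethyl member one of 15.0 kcal/mol: the 2-methoxyphenyl member is lower in reaction energy by 1.2 kcal/mol.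

In free energy, -2.8 kcal/mol is computed as the reaction energy of the 2-methoxyphenyl member, -1.1 kcal/mol as that of the methoxymethyl member; the 2-methoxyphenyl member's reaction energy is the lower of the two, by 1.7 kcal/mol.

The difference, the methoxymethyl member's reaction energy less the 2-methoxyphenyl member's, is itself a reaction energy: that of a formal exchange, the methoxymethyl member's reaction run forwards and the 2-methoxyphenyl member's run backwards.

Between electronic energy and free energy the shifts in reaction energy are -16.6 kcal/mol for the 2-methoxyphenyl member, -16.1 kcal/mol for the methoxymethyl member; with its sign, the difference is +1.2 kcal/mol before and +1.7 kcal/mol after the change, 0.5 kcal/mol apart.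

For 202 pairs from 157 reactions of the class, the median sizes are 15.3 kcal/mol for the shift of a reaction energy and 0.3 kcal/mol for the change of a difference; in eight pairs out of ten the change stays at 1.3 kcal/mol or less; 108 pairs can be ranked in electronic energy, and in free energy the ranking is unchanged in 94, reversed in none and lost, as too close, in 14; this pair is part of that count.

If the pair is a new one of this class, the difference in electronic energy is kept as the estimate in free energy, with 1.3 kcal/mol either way covering eight cases out of ten; of the 108 ranked pairs the ranking survives in 94; for a single reaction energy the median shift is 15.3 kcal/mol, two times the difference's 0.3 kcal/mol or more; agreement between the two settings is counted; the accuracy of the harmonic treatment is a separate matter.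

Held against that rule, this pair's difference changes by 0.5 kcal/mol, within the rule's 1.3 kcal/mol; in electronic energy as in free energy, the lower reaction energy belongs to the 2-methoxyphenyl member.

How often such an estimate holds was counted on some computed cases of the class; for further cases it may hold less often.

On the same geometries the more reliable ωB97M-V/def2-TZVP gives electronic reaction energies of +18.0 kcal/mol for the 2-methoxyphenyl member and +19.2 kcal/mol for the methoxymethyl member. In free energy that makes +3.1 kcal/mol for the methoxymethyl member, so the sign there depends on the level.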